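Groups as drawn, note to later me: `C[C:9]1=[C:8](C(=O)C(F)(F)F)[N:5](C)[C:2](=[O:7])[C:4]1=O>>C[C:9](/[C:8](C(=O)C(F)(F)F)=[N:5]/C)=[C:4]=O.[C-:2]#[O+:7]`. Going round the ring of the reactant, N5 carries a methyl group. C8, next to N5, carries a trifluoroacetyl group, a ketone carbonyl with a trifluoromethyl group on its other side. C9 carries a second methyl group and is joined to C8 by the one carbon-carbon double bond of the ring. C4 and C2 are both carbonyl carbons: C4 has its own oxygen, which bears no label, and C2 has O7. C2 has no other substituent. Its ring neighbours are N5 and C4, so this carbonyl sits between the nitrogen on one side and the second carbonyl on the other. The ring has five atoms: N5, C2, C4, C9, C8.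

The step drawn here, read from left to right, is a loss of carbon monoxide from a pyrrole-2,3-dione to an imidoylketene.

Now the bonds, one at a time. Two bonds break: N5-C2 and C2-C4. These are the two ring bonds at C2, so C2 leaves with O7 as carbon monoxide and the ring opens. Neither product has a ring. No new pair of atoms gets bonded here; each remaining change is a change of order on a bond already in the reactant. C2-O7 rises to a triple bond, drawn in the small product with the negative formal charge on C2 and the positive one on O7. N5-C8 rises to a double bond: N5 starts as a ring nitrogen with three single bonds and ends as an imine nitrogen, its methyl group still in place. C9-C8 drops to a single bond. C4-C9 rises to a double bond, and C4 ends doubly bonded to both C9 and its oxygen, which is the ketene unit.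

The substituents stay on their atoms throughout. In the open-chain product, C8 has the double bond to N5, the single bond to C9 and the trifluoroacetyl group. C9 has its methyl group, the single bond to C8 and the double bond to C4. One molecule goes in and two come out.

How far a bond has come means the share that it has made of its change in Wiberg bond order between the path's two ends; energies are electronic, at B3LYP-D3(BJ)/def2-SVP, in the gas phase, counted from the minimum at the reactant end of the path.

50.0 kcal/mol up to the saddle point, +40.0 kcal/mol from end to end of the path.

The saddle point in numbers: N5-C2 2.11 Å (bond order 0.29) and C2-C4 2.24 Å (bond order 0.26).

At the saddle point the two breaking bonds have come 73% of their way on the mean; its class, 49 steps computed alike, has a median of 75%, with eight of ten from 71% to 78%: this step lies inside that span.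

Cut in two at their median reaction energy, +39.7 kcal/mol, these steps part so: the less uphill half has its saddle points at a median of 73%, the other half at 75%: in this class the bonds have come less far at the saddle points of the less uphill steps; this step is of the more uphill half.

Its class beside two others computed alike, in the order of their median reaction energies; each gives that median and the median of how far the bonds have come at the saddle points: 405 steps of the kind a 1,3-dipolar cycloaddition of a sulfine (a thiocarbonyl oxide) to an alkyne: -57.5 kcal/mol, 30%; 2,117 steps of the kind a Claisen-type [3,3]-sigmatropic rearrangement of an allyl vinyl or allyl aryl ether, sulfide or amine: -16.3 kcal/mol, 44%; this step's own class, 49 steps: +39.7 kcal/mol, 75%. On the same geometries the more reliable ωB97M-V/def2-TZVP gives this step a reaction energy of +29.6 kcal/mol. At ωB97M-V/def2-TZVP the median reaction energy for this step's class would be about +31 kcal/mol in place of +39.7 kcal/mol. At ωB97M-V/def2-TZVP the median reaction energy for the 1,3-dipolar cycloaddition of a sulfine to an alkyne would be about -50 kcal/mol in place of -57.5 kcal/mol.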